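`CC(C)(C)[S@H+:7][SiH2-:1]`

The reacting centres in this case are a sulfur and a silicon joined to each other, and few groups stand around them. A tert-butyl group sits on S7, attached through its central carbon, and S7 also carries H7 and the bond to Si1. Si1 bears two unnamed hydrogens of its own and has S7 as its only other neighbour. On the left, S7 carries a formal positive charge and Si1 a formal negative charge; on the right, neither atom carries a formal charge. The reaction as drawn is `CC(C)(C)[S@H+:7][SiH2-:1]>>CC(C)(C)[S:7][SiH3:1]`.

The step drawn here, read from left to right, is a shift of a hydrogen from sulfur to silicon in the Lewis adduct of a silylene with a single thiol molecule, the second half of the insertion into the S-H bond, computed in the gas phase.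

Reading the two sides against each other, one hydrogen changes its partner. On the left H7 is attached to S7 and has no bond to Si1; on the right it is attached to Si1 and has no bond to S7. The Si1-H7 bond forms and the S7-H7 bond breaks. Sulfur remains attached to silicon, and the tert-butyl group stays on S7 on both sides. Si1 ends with three hydrogens, S7 with none. The atom to follow is H7.

The drawing says where the atoms begin and end. It gives no energy and no position for the saddle point between the two structures, and a discussion of this step has to supply both. Here the level is B3LYP-D3(BJ)/def2-SVP in the gas phase, energies are told in electronic energy and a barrier is measured from the minimum at the reactant end of the path, save where something else is named. Bond orders are Wiberg bond orders in the IAO basis.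

What lengths and bond orders do Si1-H7 and S7-H7 take on the climb? In the calculation, once 49% of the stretch of the path in which the bonds change lies behind, the electronic energy at B3LYP-D3(BJ)/def2-SVP in the gas phase has come to 16.6 kcal/mol above the minimum at the reactant end of the path; Si1-H7 measures 1.75 Å (bond order 0.39), S7-H7 measures 1.51 Å (0.59).

Where does the transition state lie between the two ends? 62% of the stretch of the path in which the bonds change lies before the transition state. Judged by how far the bond changes have come at the transition state, 59% on average (under 40% early, over 60% late), the transition state is central; the per cent of the stretch says where it lies on the way, which is another measure. The path runs in one stage.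

How high is the transition state? The calculation arrives at a barrier of 17.3 kcal/mol in electronic energy above the minimum at the reactant end of the path at B3LYP-D3(BJ)/def2-SVP in the gas phase. Beside it stands a barrier of 21.1 kcal/mol in electronic energy above the minimum at the reactant end of the path at ωB97M-V/def2-TZVP//B3LYP-D3(BJ)/def2-SVP in the gas phase.

On the other side of the transition state, H7 is again the atom to watch. There, once 94% of the stretch of the path in which the bonds change lies behind, the electronic energy at B3LYP-D3(BJ)/def2-SVP in the gas phase has come to 11.5 kcal/mol above the minimum at the reactant end of the path; Si1-H7 measures 1.51 Å (bond order 0.85), S7-H7 measures 1.99 Å (0.13).

At 94% of that stretch the path is not yet at its end: the energy there lies 53.4 kcal/mol above the minimum at the product end of the path. The step comes with a -41.9 kcal/mol reaction energy in electronic energy between the minima at the two ends of the path at B3LYP-D3(BJ)/def2-SVP in the gas phase.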